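`[CH2:8]=[N+:3]=[N-:5].CC(C)N(C)[C:1]#[N:7]`

Five atoms make the ring in which every bond of this reaction changes: C8, N3 and N5 from one molecule, C1 and N7 from the other. Before any figure is trusted, what has to be known is what the drawing itself commits us to. For the member that carries an isopropyl group, the reaction is drawn as `[CH2:8]=[N+:3]=[N-:5].CC(C)N(C)[C:1]#[N:7]>>CC(C)N(C)[C:1]1=[N:7][N:5]=[N:3][CH2:8]1`. The molecule `[CH2:8]=[N+:3]=[N-:5]` brings a chain of three atoms, carbon, nitrogen, nitrogen, with C8 and N5 at its two ends. The molecule `CC(C)N(C)[C:1]#[N:7]` brings a cyano group, C1 triple-bonded to N7. Two new bonds form: C8-C1 closes one side of the ring and N5-N7 closes the other. C8-N3, a double bond as drawn, drops to a single bond. C1-N7 is drawn triple on the left and double on the right. The product, `CC(C)N(C)[C:1]1=[N:7][N:5]=[N:3][CH2:8]1`, holds a closed ring of five atoms, and C8 is its methylene carbon.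

What differs from member to member? One group, and the drawings locate it. In every member C1 carries an amine nitrogen, and that nitrogen carries a methyl group and the group that varies. Beside the isopropyl molecule stand `CCN(C)[C:1]#[N:7]` with ethyl, `CN([C:1]#[N:7])c1ccccc1` with phenyl and `CN([C:1]#[N:7])Cc1ccccc1` with benzyl. The varied group lies outside the ring, its attaching atom two bonds from C1, and none of its bonds is among those that change. The reacting atoms are the same five in all four members.

How can the four be sorted without any calculation? There are two honest ways. By the attaching atom, isopropyl, ethyl and benzyl reach the amine nitrogen through a saturated carbon, and phenyl reaches it through a carbon of a benzene ring. By content, phenyl and benzyl each hold a benzene ring, directly on the nitrogen in phenyl and one methylene away in benzyl. Ethyl and isopropyl hold none; their attaching carbon bears one methyl group in ethyl and two in isopropyl. Neither sorting says anything yet about energy, and a sceptic grants it nothing.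

Three things are open. How high is the barrier in each member? How far have the new bonds come at the transition state? And does the energy of the whole reaction go along with the barrier? Each question needs its own figure, and each figure needs its terms fixed beforehand.

The terms are these: what follows is electronic energy at ωB97M-V/def2-TZVP on geometries from B3LYP-D3(BJ)/def2-SVP in the gas phase wherever nothing else is named, with each barrier counted from the separated molecules.

How high, then, is the climb for the molecule drawn above? The calculation gives a barrier for the isopropyl member of 22.1 kcal/mol in electronic energy above the separated molecules at ωB97M-V/def2-TZVP//B3LYP-D3(BJ)/def2-SVP in the gas phase. One figure tells nothing about a series. What happens when the two sortings are put to the test, a saturated carbon against a ring carbon on the nitrogen? The barrier in electronic energy above the separated molecules at ωB97M-V/def2-TZVP//B3LYP-D3(BJ)/def2-SVP in the gas phase for the ethyl member, 21.1 kcal/mol, is lower than that for the phenyl member, 22.7 kcal/mol. And what of the group that has the benzene ring one methylene away? Its optimised saddle point yields a barrier for the benzyl member of 20.6 kcal/mol in electronic energy above the separated molecules at ωB97M-V/def2-TZVP//B3LYP-D3(BJ)/def2-SVP in the gas phase. How wide is the whole spread? Across the four there is a range of 2.1 kcal/mol between the lowest and the highest value of the barrier in electronic energy above the separated molecules at ωB97M-V/def2-TZVP//B3LYP-D3(BJ)/def2-SVP in the gas phase in the series.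

A spread of barriers calls for a search: what else changes from member to member? The position of the saddle point on the path is the one to look at now, and it needs a measure.

Here the measure is this: bond orders are Wiberg bond orders in the IAO basis, at B3LYP-D3(BJ)/def2-SVP. On the placing of the saddle point, the transition state is early in all four members. A word of that kind asks for figures behind it. Taking the two new bonds of the molecule drawn above one at a time, C8-C1 has made 40% of its change in bond order at the transition state of the isopropyl member, and N5-N7 has made 23% of its change in bond order. The phenyl group stands directly on the nitrogen, and its bonds deserve a separate check: C8-C1 has made 42% of its change in bond order at the transition state of the phenyl member, and N5-N7 has made 23% of its change in bond order. What do the means look like across the saturated pair without a benzene ring? On average the two forming bonds stand at 31% of their change in bond order at the transition state of the isopropyl member, and on average the two forming bonds stand at 30% of their change in bond order at the transition state of the ethyl member. The two members with a benzene ring stand beside them: on average the two forming bonds stand at 32% of their change in bond order at the transition state of the phenyl member, and on average the two forming bonds stand at 30% of their change in bond order at the transition state of the benzyl member.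

How evenly is the bond-making shared out over the ring? The calculation assigns a synchronicity of 0.74 at the transition state of the isopropyl member and a synchronicity of 0.74 at the transition state of the ethyl member. The two members that carry a benzene ring come out with a synchronicity of 0.71 at the transition state of the phenyl member and a synchronicity of 0.73 at the transition state of the benzyl member.

One quantity remains, and it belongs to the two ends of the reaction, with the saddle point left aside. How much energy separates each product from its two starting molecules? In rising order of the reaction energy in electronic energy between the separate, relaxed molecules of the two sides at ωB97M-V/def2-TZVP//B3LYP-D3(BJ)/def2-SVP in the gas phase: the benzyl member, -27.2 kcal/mol, and the ethyl member, -26.9 kcal/mol, about the same; the isopropyl member, -25.1 kcal/mol, and the phenyl member, -24.5 kcal/mol, about the same.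

Does the reaction energy go along with the barrier here?

Among the four members, in every pair that differs in both, the lower barrier in electronic energy above the separated molecules at ωB97M-V/def2-TZVP//B3LYP-D3(BJ)/def2-SVP in the gas phase goes with the lower reaction energy between the separate, relaxed molecules of the two sides.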